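Start with what sits on the reacting atoms in `C/[N:8]=[C:4](/C)[C:2](C)=[C:9]=N>>[H]/N=[C:9]1\[N:8](C)[C:4](C)=[C:2]1C`: N8, C4 and C2 each carry a methyl group, while C9 carries no carbon group at all, just the terminal nitrogen with its one hydrogen. Steps of two public data sets, computed anew, with the same pattern of forming, breaking and order-changing bonds between the same elements make up its class. What do you have on the left? An open chain of four reacting atoms: N8 is doubly bonded to C4, C4 singly bonded to C2, and C2 doubly bonded to C9, which is doubly bonded again to the terminal nitrogen. So you can read two units off the drawing: an imine at N8 and C4, and a ketenimine made of C2, C9 and the terminal nitrogen, its two double bonds meeting at C9. Which atoms are the two ends of that chain? N8 and C9, and those are the atoms that join. N8-C9 forms, and that is the one new bond of the step. What becomes of the others? C2-C9 drops to a single bond, C4-C2 rises to a double bond, and C4-N8 drops to a single bond. Does anything break? No bond does: these three change their order and stay in place. The double bond from C9 to the terminal nitrogen is drawn on both sides, and each methyl group stays on its atom. And the product? It is a ring of four atoms as drawn, with a double bond inside the ring and an imine outside it on C9, whose nitrogen keeps its hydrogen, while N8 now bears three single bonds. The geometries come from B3LYP-D3(BJ)/def2-SVP; the barriers, electronic energies in the gas phase, count from the minimum at the reactant end of the path. From M06-2X/def2-TZVP to ωB97M-V/def2-TZVP this step's barrier goes from 40.2 kcal/mol to 38.1 kcal/mol: by -2.1 kcal/mol. Over 261 steps of the class, computed alike, that change has a median of -1.6 kcal/mol; its middle eight tenths run from -2.2 kcal/mol to -1.2 kcal/mol: this step lies inside that span. For a next step of this class computed alike: add the class's median to the barrier at M06-2X/def2-TZVP and allow for 0.6 kcal/mol: in eight of ten or more of these steps the sum lay that near the barrier at ωB97M-V/def2-TZVP. For this step the sum is 38.6 kcal/mol and the barrier at ωB97M-V/def2-TZVP 38.1 kcal/mol: 0.5 kcal/mol apart, within the allowance; taken as it is, the barrier at M06-2X/def2-TZVP misses that at ωB97M-V/def2-TZVP by 2.1 kcal/mol; this step is itself among the 261 steps counted.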